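The reactant `C[CH:3]1[CH2:9]N[C:8](=O)[O:7]1` is a ring of five atoms. C3 bears a methyl group and is bonded to the ring oxygen O7 and to the methylene carbon C9. O7 is bonded in turn to C8, which carries a doubly bonded oxygen outside the ring and the ring nitrogen. That nitrogen bears one hydrogen and is joined to C9, which completes the ring. The products are `CC=O` and `O=C1CN1`, and the labelled equation `C[CH:3]1[O:7][C:8](=O)N[CH2:9]1>>C[CH:3]=[O:7].O=[C:8]1N[CH2:9]1` shows where each atom ends. C3 and O7 leave as one fragment, with the methyl group still on C3. C8, the nitrogen and C9 stay behind as a ring of three atoms. Reading the two sides against each other, C3-C9 breaks, C8-O7 breaks, C9-C8 forms, and C3-O7 rises to a double bond. At the saddle point the four reacting atoms C3, O7, C8 and C9 form a ring of four atoms.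

Two ring bonds are given up in this step. How high is the barrier, and how much does its value move when the same structures are evaluated at another level? For the energies, the level is B3LYP-D3(BJ)/def2-SVP in the gas phase and the energies are given in electronic energy, unless something else is named; a barrier is counted from the minimum at the reactant end of the path. The saddle point and the minima on both sides of it were optimised at B3LYP-D3(BJ)/def2-SVP, and each other level enters as a single point on those structures. For the climb to the saddle point the calculation gives a barrier of 104.1 kcal/mol in electronic energy above the minimum at the reactant end of the path at B3LYP-D3(BJ)/def2-SVP in the gas phase. With the same functional name and basis set, the next level yields a barrier of 104.6 kcal/mol in electronic energy above the minimum at the reactant end of the path at B3LYP/def2-SVP//B3LYP-D3(BJ)/def2-SVP in the gas phase. The third level yields a barrier of 109.1 kcal/mol in electronic energy above the minimum at the reactant end of the path at M06-2X/def2-TZVP//B3LYP-D3(BJ)/def2-SVP in the gas phase.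

What does the step cost between its end points? The calculation gives a reaction energy of 58.0 kcal/mol in electronic energy between the minima at the two ends of the path at B3LYP-D3(BJ)/def2-SVP in the gas phase. Next comes a reaction energy of 55.7 kcal/mol in electronic energy between the minima at the two ends of the path at B3LYP/def2-SVP//B3LYP-D3(BJ)/def2-SVP in the gas phase. The third value is a reaction energy of 60.1 kcal/mol in electronic energy between the minima at the two ends of the path at M06-2X/def2-TZVP//B3LYP-D3(BJ)/def2-SVP in the gas phase.

The shifts of the barrier are taken in the same order of levels. Set against B3LYP-D3(BJ)/def2-SVP, B3LYP/def2-SVP//B3LYP-D3(BJ)/def2-SVP moves the barrier, counted from the minimum at the reactant end of the path, by 0.5 kcal/mol, which counts as about the same, both in electronic energy in the gas phase. Set against B3LYP-D3(BJ)/def2-SVP, M06-2X/def2-TZVP//B3LYP-D3(BJ)/def2-SVP raises the barrier, counted from the minimum at the reactant end of the path, by 4.9 kcal/mol, both in electronic energy in the gas phase.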